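Look at the reactant `C[CH:1](C)[CH:5]([NH2:2])C[C:9](=[O:7])O` with me, and read off what sits where. C5 carries the amino group, whose nitrogen is N2 and one of whose hydrogens is H2. C5 also carries the isopropyl group through its central carbon C1. A methylene group links C5 to the carboxyl carbon C9, and O7 is the carbonyl oxygen on C9. Now the product, `[H]/[N:2]=[CH:5]/C[C:9](O)([OH:7])[CH:1](C)C`. The isopropyl group has moved, and a hydrogen with it. Which bonds must change? C9-C1 forms and O7-H2 forms. C1-C5 breaks and N2-H2 breaks. C5-N2 rises to a double bond, and C9-O7 drops to a single bond. The reacting atoms make a ring of six at the transition state. The full bookkeeping is `C[CH:1](C)[CH:5](C[C:9](O)=[O:7])[NH2:2]>>[H]/[N:2]=[CH:5]/C[C:9](O)([OH:7])[CH:1](C)C`.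

What would you expect from the drawing alone? A forecaster who saw only the structures reasoned that moving an alkyl group from a saturated carbon to the carboxyl carbon should be very costly. It reasoned that a carbon would have to be partly bonded to two other carbons while the carbonyl double bond is given up. The forecaster judged the product side to be the poorer one, so the transition state should sit late. The forecaster thought the carbon shift to be the hard part and the proton hop the easy one. It reasoned that the proton should move only once negative charge has gathered on O7. C9-C1 was therefore expected to change before N2-H2, and the path was expected to run in two stages through a single transition state.

Now walk the path from the reactant end. Two conventions come before any number. On energies: unless something else is named, an energy here is an electronic energy at B3LYP-D3(BJ)/def2-SVP in the gas phase, and a barrier is counted from the minimum at the reactant end of the path. On bonding: bond orders are Wiberg bond orders in the IAO basis and charges are IAO charges.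

Start where the stretch of bond changes opens, and look at all four bonds around the ring. The calculation finds that at 3% of the stretch of the path in which the bonds change the electronic energy at B3LYP-D3(BJ)/def2-SVP in the gas phase is 36.6 kcal/mol above the minimum at the reactant end of the path, with C9-C1 at 2.68 Å (bond order 0.02), O7-H2 at 1.99 Å (0.04), C1-C5 at 1.95 Å (0.81), N2-H2 at 1.03 Å (0.88). Keep your eye on the isopropyl carbon and its two carbon partners, and on where H2 stands between nitrogen and oxygen.

Where is the top? The transition state lies at 60% of the stretch of the path in which the bonds change. Look at the same four bonds there: at 60% of the stretch of the path in which the bonds change the electronic energy at B3LYP-D3(BJ)/def2-SVP in the gas phase is 76.0 kcal/mol above the minimum at the reactant end of the path, with C9-C1 at 2.14 Å (bond order 0.43), O7-H2 at 1.60 Å (0.17), C1-C5 at 2.50 Å (0.20), N2-H2 at 1.08 Å (0.72). On the position of the saddle point: the blind forecast that the transition state would be late does not hold: judged by how far the bond changes have come, the transition state is central.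

Do the bonds change one after the other? Along the path N2-H2 lags behind C1-C5. And the two bonds to H2? Along the path N2-H2 and O7-H2 change together. For the new carbon bond against the N-H bond, the blind forecast that C9-C1 would change before N2-H2 along the path has the numbers leaning its way: they put C9-C1 ahead at the transition state, though not by enough on every measure for a firm call. The forecast that the path would run in two stages does not hold: the path runs in one stage.

How high is the climb? The path's own level yields a barrier of 76.0 kcal/mol in electronic energy above the minimum at the reactant end of the path at B3LYP-D3(BJ)/def2-SVP in the gas phase. A single point on the same geometry gives a barrier of 82.8 kcal/mol in electronic energy above the minimum at the reactant end of the path at ωB97M-V/def2-TZVP//B3LYP-D3(BJ)/def2-SVP in the gas phase. Concerning that height, the blind forecast of 68.0 kcal/mol for the barrier in electronic energy above the minimum at the reactant end of the path at B3LYP-D3(BJ)/def2-SVP in the gas phase came out 8.0 kcal/mol too low.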